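Two reactions on my page. `NC(=O)[N:2]1C[CH2:4]1>>NC(=O)[NH+:2]1C[CH-:4]1` is the first reaction, and `N#C[CH2:5][O:7][CH:13]=[O:3]>>[H][H].[O+:3]#[C-:13].N#C[CH:5]=[O:7]` is the second reaction. Do their two barriers keep their order and their distance from each other on the way from electronic energy to free energy?

I hold that question and read the structures. I begin with the first reaction. The reactant is `NC(=O)[N:2]1C[CH2:4]1`. It is a small saturated ring with one nitrogen and two carbons. Three atoms make up that ring. Attached to the ring nitrogen is a carbonyl group, with an amino group on its other side. The ring nitrogen is N2. At the start N2 has three bonds, two into the ring and one to the carbonyl carbon. C4 is a ring carbon next to N2, and H4 is one of its two hydrogens. What moves? H4 does. C4-H4 breaks. N2-H4 forms. The hydrogen steps from one ring atom to its direct neighbour. One bond forms and one bond breaks, and I commit to that count. The product is `NC(=O)[NH+:2]1C[CH-:4]1`. The ring is still there. The carbonyl group and the amino group are untouched. N2 now has four bonds and a positive formal charge. C4 keeps one hydrogen and has a negative formal charge. The two charges stand on neighbouring atoms, and the whole molecule stays neutral.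

Now the second reaction. The reactant is `N#C[CH2:5][O:7][CH:13]=[O:3]`. It is an open chain, an ester of formic acid. C13 is the formyl carbon. It bears H13, the double bond to O3 and the single bond to O7. O7 is the ester oxygen and links C13 to C5. C5 is a methylene carbon with H5, one further hydrogen and a cyano group. What changes? C13-H13 breaks. C5-H5 breaks. H13-H5 forms, and that is the dihydrogen molecule `[H][H]`. C13-O7 breaks, and the chain comes apart there. O7-C5 rises to a double bond, and what was the alkoxy side is now an aldehyde, `N#C[CH:5]=[O:7]`, with its cyano group unchanged. C13 and O3 stay joined, their bond rising from double to triple, and end up in carbon monoxide, `[O+:3]#[C-:13]`, drawn with a negative formal charge on C13 and a positive one on O3. I count one bond that forms and three that break. At the transition state five of the six named atoms form a ring, and a bond that changes lies outside it.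

Where are the two alike? Each starts from one neutral molecule. Each has a carbonyl group and at least one nitrogen. Each takes a hydrogen off a carbon that stands next to a heteroatom. Where do they part? The first reaction keeps its ring and every bond between heavy atoms; the hydrogen alone changes place. The second reaction gives up its ester link and two bonds from carbon to hydrogen. The first reaction's hydrogen ends on nitrogen; the second reaction's two hydrogens end on each other. Much differs between the two drawings. One thing I can count straight off: the second reaction's one reactant molecule ends as three molecules, the first reaction's stays one; in both a hydrogen is among the atoms whose bonds form or break.

Now I need energies, and a convention for them. All barriers here stand at ωB97M-V/def2-TZVP on geometries from B3LYP-D3(BJ)/def2-SVP in the gas phase; each barrier is counted from the minimum at the reactant end of the path. Zero-point and thermal terms come from the frequencies at B3LYP-D3(BJ)/def2-SVP, at 298.15 K. The barrier of the first reaction, kind by kind, in kcal/mol: 69.7 (electronic energy), 66.3 (with zero-point energy), 66.3 (enthalpy), 66.4 (free energy, harmonic, 1 atm), 66.3 (free energy, low modes after Grimme, 1 M). The second reaction's barrier in kcal/mol: electronic energy 72.5; with zero-point energy 66.2; enthalpy 66.3; free energy (harmonic, 1 atm) 66.2; free energy (low modes after Grimme, 1 M) 66.1.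

I take the steps one at a time. What does zero-point energy do to each? In the calculation, adding zero-point energy moves the second reaction's barrier by -6.3 kcal/mol and the first reaction's by -3.4 kcal/mol: the second reaction's step is the lower by 2.9 kcal/mol. And the step beyond enthalpy? Going on, from enthalpy to free energy (harmonic, 1 atm) the first reaction's barrier shifts by +0.1 kcal/mol and the second's by -0.1 kcal/mol: the two steps are about the same. What does the change of standard state do? Moving the standard state from 1 atm to 1 M leaves both free-energy barriers as they are: in each reaction one species goes in and one saddle point comes out. How does each zero-point step stand among reactions of its own sort? Among the 5,363 computed reactions in which one molecule stays one the zero-point step has a median of -2.2 kcal/mol and its first and last tenth at -3.9 kcal/mol and -0.9 kcal/mol: the first reaction's, -3.4 kcal/mol, lies between these two tenths. Among the 1,588 computed reactions in which one molecule ends as more the zero-point step has a median of -4.2 kcal/mol and its first and last tenth at -6.1 kcal/mol and -2.3 kcal/mol: the second reaction's, -6.3 kcal/mol, lies below the first. Back to my opening question. By the calculation, in electronic energy the second reaction's barrier is the higher by 2.8 kcal/mol; in free energy (low modes after Grimme, 1 M) the first reaction's is, by 0.2 kcal/mol: the order has turned round. And among other such pairs, which partner has the lower zero-point step? As in 73 of 100 pairs of this kind, the reaction whose molecule ends as more has the lower zero-point step.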